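Study note on one proton relay, kept for later. The forecaster could see the structures, the bonds that change, the level, the medium and what was asked; it could see no number of the calculation.

The reaction as drawn: `COc1ncccc1C[N@@H+:4]([C@H]1C[C@@H]1c1ccccc1)[C@:11](Oc1ccccc1)(OC(C)(C)C)[O-:10].[nH:3]1[c:5](=[O:8])cccc1>>COc1ncccc1C[N:4]([C@@:11](Oc1ccccc1)([OH:10])OC(C)(C)C)[C@@H]1[C@H](C1)c1ccccc1.c1cc[c:5]([OH:8])[n:3]c1`

As drawn, the step is a proton relay through 2-pyridone which converts a zwitterionic tetrahedral adduct into the neutral form.

Reading the drawing: in the substrate, C11 carries O10, N4, a phenoxy oxygen and a tert-butoxy oxygen. N4 bears H4 and a formal positive charge, and O10 bears a formal negative charge. In the pyridone, H3 sits on the ring nitrogen N3, and O8 is drawn double-bonded to C5. In the products, the former H3 sits on O10 and the former H4 sits on O8. Two bonds form, O10-H3 and H4-O8. Two break, N4-H4 and N3-H3.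

The forecaster reasoned that the charge separation across N4 and O10 would be very costly in the gas phase, because the two charged centres sat one carbon apart with nothing to screen them. It reasoned that the reactant would lie high in energy, so it expected the step to be strongly downhill. The forecaster judged that the main cost of the barrier should be reorganising the partners and briefly giving up some amide character in the pyridone.

For the transition state, the forecaster pictured the alkoxide pulling H3 strongly toward O10, so it expected N3-H3 to be well stretched. The forecaster reasoned that O8 would become basic only once N3 had lost its proton (strictly, O8 is already weakly basic, and that loss makes it much more basic), so it expected N4-H4 to be stretched less, with H4 clearly bound to N4.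

Now to the calculation. The coordinates and energies are those of the neural network potential OrbMol v2. On the energies, numbers mean gas-phase electronic energy, measured from the starting minimum; at the reactant end the molecules form a single complex.

Across the step the calculation finds a 0.7 kcal/mol reaction energy between the minima at either end, with the products still together as one complex. At this level and between these minima, the guess of a strongly downhill step did not hold. The climb itself comes out as a barrier of 7.9 kcal/mol. The blind guess of 3.0 kcal/mol for the barrier came out 4.9 kcal/mol too low. The start is one located arrangement of the partners, in one conformer, which need not be the lowest.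

Next, the geometry, beginning with the oxygens that receive the protons. At O10, the saddle point has O10-H3 of length 1.04 Å in the transition structure, and the product has O10-H3 of length 0.99 Å at the product end of the path. At O8, the saddle point has H4-O8 at 1.32 Å at the saddle, and the product has an H4-O8 separation of 0.99 Å at the path's product end.

Bond orders are of Wiberg's kind, from GFN2-xTB. The saddle point carries O10-H3 with a bond order of 0.69 at the saddle and H4-O8 with a bond order of 0.34. On the nitrogen side it carries N4-H4 with a bond order of 0.54 and N3-H3 with a bond order of 0.17. At the two carbons it carries C11-O10 with a bond order of 1.08 and O8-C5 with a bond order of 1.31.

Now the distances at the nitrogens. At N4, the reactant has N4-H4 at 1.04 Å at the reactant end, and the saddle point has N4-H4 of length 1.20 Å in the transition structure. The forecast of 1.18 Å for N4-H4 ended up 0.02 Å too short.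

At N3, the reactant has N3-H3 of length 1.04 Å at the reactant end, and the saddle point has N3-H3 of length 1.58 Å in the transition structure. The guess of 1.35 Å for N3-H3 turned out 0.23 Å too short. The potential imitates ωB97M-V/def2-TZVPD. The energy of the saddle point was lowered by three tenths of a kcal/mol, a shift fitted to DFT on steps of this kind. Zero-point energy is missing from the electronic energies, while a hydrogen moves in this step.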